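Let us look at what sits on the reacting atoms in `C=C[N:8]=[N+:4]=[N-:9].CC(C)/[CH:5]=[CH:3]\C>>C=C[N:8]1[N:4]=[N:9][C@@H:3](C)[C@H:5]1C(C)C`. N8 carries a vinyl group, N9 is the bare end of the three-nitrogen chain, and N4 stands between them. On the alkene, C5 bears an isopropyl group and C3 a methyl group, and the two are drawn cis. The new bonds are N8-C5 and N9-C3. C5-C3 drops to a single bond, and so does N8-N4. The product has a five-membered ring.

The step drawn here, read from left to right, is a 1,3-dipolar cycloaddition of an azide to an alkene.

The forecaster reasoned that neither partner carried a strong donor or acceptor, and it expected a large orbital gap. The forecaster argued that the isopropyl group on C5 would press on N8 with its vinyl group, so the barrier should exceed that of a terminal alkene. The forecaster pictured a carbon-carbon pi bond and the cumulated pi system giving way to two new sigma bonds, and it expected a step that releases energy. It thought the lost conjugation of the vinyl azide would cost some of that energy.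

Now we have to say what we mean by the barrier. The setting, unless another is named: electronic energy, ωB97M-V/def2-TZVP//B3LYP-D3(BJ)/def2-SVP, the gas phase, with a barrier measured from the separated molecules. For our saddle point, where the reacting atoms form a ring of five atoms, the calculation gives a barrier of 20.8 kcal/mol at ωB97M-V/def2-TZVP//B3LYP-D3(BJ)/def2-SVP in the gas phase, in electronic energy, above the separated molecules. On the height of this saddle point, the blind forecast of 24.0 kcal/mol for the barrier in electronic energy above the separated molecules at ωB97M-V/def2-TZVP//B3LYP-D3(BJ)/def2-SVP in the gas phase turned out 3.2 kcal/mol too high.

Let us walk along the kinds of energy. Next in line we have a barrier of 22.0 kcal/mol at ωB97M-V/def2-TZVP//B3LYP-D3(BJ)/def2-SVP in the gas phase, in electronic energy with zero-point energy, above the separated molecules. Then we write down a barrier of 21.4 kcal/mol at ωB97M-V/def2-TZVP//B3LYP-D3(BJ)/def2-SVP in the gas phase, in enthalpy, above the separated molecules. With free energy we reach a barrier of 35.0 kcal/mol at ωB97M-V/def2-TZVP//B3LYP-D3(BJ)/def2-SVP in the gas phase, in free energy (harmonic, 1 atm), above the separated molecules. The low modes get their own treatment, and that yields a barrier of 35.5 kcal/mol at ωB97M-V/def2-TZVP//B3LYP-D3(BJ)/def2-SVP in the gas phase, in free energy (low modes after Grimme, 1 atm), above the separated molecules.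

The standard state of a free energy for dissolved species is the fixed concentration at which every species is taken to be present. We change that reference and find a barrier of 33.1 kcal/mol at ωB97M-V/def2-TZVP//B3LYP-D3(BJ)/def2-SVP in the gas phase, in free energy (harmonic, 1 M), above the separated molecules. The same change with the Grimme treatment brings us to a barrier of 33.6 kcal/mol at ωB97M-V/def2-TZVP//B3LYP-D3(BJ)/def2-SVP in the gas phase, in free energy (low modes after Grimme, 1 M), above the separated molecules.

Now the starting point of the count. The two partners also form a complex, and that minimum at the reactant end of the path is a zero of its own. From there we read a barrier of 24.5 kcal/mol at ωB97M-V/def2-TZVP//B3LYP-D3(BJ)/def2-SVP in the gas phase, in electronic energy, above the complex of the two partners. Its free-energy counterpart is a barrier of 28.6 kcal/mol at ωB97M-V/def2-TZVP//B3LYP-D3(BJ)/def2-SVP in the gas phase, in free energy (harmonic, 1 atm), above the complex of the two partners. How far apart do the two zeros lie? Counted from the complex of the two partners the barrier in electronic energy at B3LYP-D3(BJ)/def2-SVP in the gas phase is 5.3 kcal/mol higher than counted from the separated molecules. One caution: in a basis of this size each partner borrows the other's basis functions once the two are close, which lowers the complex and the transition state by a few kcal/mol against the separated molecules (basis-set superposition).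

Where does the step lead? We arrive at a -31.8 kcal/mol reaction energy at ωB97M-V/def2-TZVP//B3LYP-D3(BJ)/def2-SVP in the gas phase, in electronic energy, between the separate, relaxed molecules of the two sides. The blind forecast of -30.0 kcal/mol for the reaction energy in electronic energy between the separate, relaxed molecules of the two sides at ωB97M-V/def2-TZVP//B3LYP-D3(BJ)/def2-SVP in the gas phase turned out 1.8 kcal/mol too high, which counts as a hit. The path itself ends with a -25.3 kcal/mol reaction energy at ωB97M-V/def2-TZVP//B3LYP-D3(BJ)/def2-SVP in the gas phase, in electronic energy, between the minima at the two ends of the path.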